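The first thought on seeing these structures goes to a five-membered ring carrying two adjacent carbonyl groups: `FC(F)(F)[C:8]1=[C:10](c2ccccn2)[C:2](=[O:3])[C:6](=[O:1])[O:7]1>>[O+:1]#[C-:6].FC(F)(F)[C:8](=[O:7])[C:10](c1ccccn1)=[C:2]=[O:3]`. As drawn, from left to right, this step is a loss of carbon monoxide from a furan-2,3-dione to an alpha-oxoketene. Around the ring run O7, C6, C2, C10 and C8. C6 carries O1 and C2 carries O3, while C10 bears the pyridyl ring and C8 the trifluoromethyl group. C8 and C10 share the ring double bond. As drawn, two bonds break, O7-C6 and C6-C2, and none forms. C6 leaves with O1 as `[C-]#[O+]`, in which C6-O1 rises to a triple bond. The other product is `[O:3]=[C:2]=[C:10]([C:8](=[O:7])C(F)(F)F)c1ccccn1`, in which O7-C8 rises to a double bond, C2-C10 rises to a double bond and C10-C8 drops to a single bond.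

From the structures alone, the two breaking bonds would be unequal partners. The forecaster reasoned that C6-C2 joins two carbonyl carbons and should be intrinsically weak. It reasoned that cleavage there would turn C2 into a ketene carbon stabilized by conjugation with the pyridyl ring on C10. The forecaster judged O7-C6 to be an ester-type bond that should be stronger and more reluctant. It thought the oxygen lone pairs would still donate into the departing carbonyl and keep that bond in place a little longer. The forecaster concluded that C6-C2 should stretch much further than O7-C6 at the transition state. Release of a stable small molecule should make the step strongly downhill. That should pull the transition state toward the reactant side in energy terms. The forecaster argued that the carbon-carbon bond would still have to be largely broken to build the ketene. It concluded that the transition state would be central. A figure for the barrier was also guessed from the structures alone.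

The energy of the step is the next question. Unless something else is named, an energy here is a free energy (harmonic, 1 atm) at ωB97X-D/def2-TZVP on geometries from B3LYP-D3(BJ)/def2-SVP in the gas phase, and a barrier is counted from the reactant at its lowest located minimum. For this step the calculation gives a 26.1 kcal/mol barrier in free energy (harmonic, 1 atm) above the reactant at its lowest located minimum at ωB97X-D/def2-TZVP//B3LYP-D3(BJ)/def2-SVP in the gas phase. The blind forecast of 33.0 kcal/mol for the barrier in free energy (harmonic, 1 atm) above the reactant at its lowest located minimum at ωB97X-D/def2-TZVP//B3LYP-D3(BJ)/def2-SVP in the gas phase came out 6.9 kcal/mol too high. The step closes with a reaction energy in free energy (harmonic, 1 atm) between the separate, relaxed molecules of the two sides at ωB97X-D/def2-TZVP//B3LYP-D3(BJ)/def2-SVP in the gas phase that comes to -6.5 kcal/mol.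

The geometry comes next, one breaking bond at a time. For the ring bond to oxygen, the path runs from O7-C6 measuring 1.39 Å at the reactant end of the path to O7-C6 measuring 2.13 Å at the transition state. The forecast of 1.72 Å for O7-C6 came out 0.41 Å too short. The bond between the two carbonyl carbons opens with C6-C2 measuring 1.55 Å at the reactant end of the path and arrives at C6-C2 measuring 2.07 Å at the transition state. The forecast of 2.10 Å for C6-C2 came out 0.03 Å too long, which counts as a hit. The forecast that C6-C2 would stretch much further than O7-C6 does not hold: O7-C6 has lengthened more.

The saddle point has a single imaginary frequency of 228i cm-1. O7-C6 makes up 34% of the stretching of the two breaking bonds in the imaginary mode, and C6-C2 makes up 66% of the stretching of the two breaking bonds in the imaginary mode. The path has a single stage.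

What do the electrons show at this point? By bond order is meant the Wiberg bond order in the IAO basis, by charge the IAO charge, at B3LYP-D3(BJ)/def2-SVP. The bond order of O7-C6 at the transition state, 0.20, is smaller than that of C6-C2, 0.36. Around the remaining ring atoms the optimised structure has a bond order of 1.65 for O7-C8 at the transition state, a bond order of 1.39 for C2-C10 and a bond order of 1.18 for C10-C8. The two carbonyl groups stand at a bond order of 2.43 for C6-O1 and a bond order of 1.96 for C2-O3. On the departing carbon, the path runs from a charge of 0.48 e on C6 at the reactant end of the path to a charge of 0.28 e on C6 at the transition state. The ring oxygen goes from a charge of -0.29 e on O7 at the reactant end of the path to a charge of -0.38 e on O7 at the transition state. The carbon that becomes the ketene centre goes from a charge of 0.30 e on C2 at the reactant end of the path to a charge of 0.43 e on C2 at the transition state.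

How far have the two breaking bonds come? O7-C6 has covered 80% of the way to its product bond order, and C6-C2 has covered 59% of the way to its product bond order. On average the two breaking bonds stand at 69% of their change in bond order. Along the path O7-C6 changes before C6-C2. The blind forecast that the transition state would be central does not hold: the saddle point is late.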